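The bonds to be made and broken carry the atom labels of the reaction as drawn, `COC(=O)C[N:3]=[N+:9]=[N-:4].O=C[CH:2]=[CH2:1]>>COC(=O)C[N:3]1[N:9]=[N:4][CH2:1][C@H:2]1C=O`. The step drawn here, read from left to right, is a 1,3-dipolar cycloaddition of an azide to an alkene. Two bonds form, N3-C2 and N4-C1; the drawing has none that breaks outright. The azide is methyl azidoacetate, `COC(=O)C[N:3]=[N+:9]=[N-:4]`, whose chain of three nitrogens runs N3, N9, N4: N3 carries the methylene group of the ester side chain, N9 bears the formal positive charge and N4 the formal negative charge. The alkene is acrolein, `[CH2:1]=[CH:2]C=O`, whose double bond joins C2, which bears the aldehyde group, to the terminal methylene carbon C1. C2-C1 drops to a single bond. N3-N9 drops to a single bond as well, and the one double bond of the new ring stands between N9 and N4. The product is `COC(=O)C[N:3]1[N:9]=[N:4][CH2:1][C@H:2]1C=O`, a five-membered ring of N3, N9, N4, C1 and C2 with no formal charge on any atom, and C2 is a stereocentre in it. All barriers rest on electronic energies from B3LYP-D3(BJ)/def2-SVP; the zero of every barrier is the separated molecules; the structures are the gas-phase ones throughout, and a solvent model is laid on them in single-point calculations. For this step a barrier of 8.2 kcal/mol in the gas phase stands beside one of 9.9 kcal/mol in a conductor-like polarizable continuum model of toluene, a shift of +1.7 kcal/mol with the change of medium. In the class as counted, 759 steps, eight of ten shifts lie from +0.4 kcal/mol to +1.6 kcal/mol, around a median of +0.9 kcal/mol; this step is one of the counted; it lies above that span. For a further step that belongs to this class, add 0.9 kcal/mol to its barrier in the gas phase to estimate the one in the conductor-like model of toluene, plus or minus 0.7 kcal/mol, the farthest that the span runs from its median; the margin takes up the spread of the shift: how near a continuum model comes to a real solvent is another matter; at 0.7 kcal/mol the margin is over half of the median's 0.9 kcal/mol: the rule says which way the barrier shifts rather than how far. Worked through for this step, 8.2 kcal/mol plus 0.9 kcal/mol equals 9.1 kcal/mol, beside 9.9 kcal/mol computed in the conductor-like model of toluene, so that 0.8 kcal/mol lies between the two, outside the margin; had nothing been added, 1.7 kcal/mol would lie between the two.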